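What could the forecaster see, and what lay out of its sight? It saw the structures, the bonds that change, the level, the medium and what was asked. It saw no energy, no distance and no bond order from the calculation.

The structures come first. The reaction as drawn is `CC(C)C[C:3]([CH2:8][B:5](C)C)=[O:6]>>CC(C)C[C:3](=[CH2:8])[O:6][B:5](C)C`. On the left, B5 carries two methyl groups and is bonded to C8, the methylene carbon next to the carbonyl carbon C3. C3 also carries the isobutyl chain and is joined to O6 by a double bond. On the right, B5 is bonded to O6, and C8 is a methylene end joined to C3 by a double bond. So B5-O6 forms and B5-C8 breaks. C3-O6 drops to a single bond, and C8-C3 rises to a double bond. The step drawn here, read from left to right, is a 1,3-shift of boron from carbon to oxygen in an alpha-boryl ketone.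

What barrier should this shift have? The forecaster pictured B5 bridging C8 and O6 on the way across. It expected the empty orbital on boron to lie within reach of the lone pairs on O6. The forecaster reasoned that a boron-oxygen bond should be much stronger than a boron-carbon bond, and that the oxygen lone pair should donate into the empty orbital. It reasoned that no electron pair would have to be displaced, and that boron would accept a fourth ligand with ease. The forecaster thought the two small methyl groups would leave boron open. It concluded that the barrier should stay below that of a sigmatropic shift of carbon.

Where on the path should the transition state stand, and how long should the two bonds be there? The forecaster expected the product to lie well below the reactant. It reasoned that the transition state should therefore resemble the reactant and be early. It expected the carbonyl to stay largely intact, with B5-C8 stretched only moderately and B5-O6 still long. It guessed the same distance for these two bonds.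

How far apart do the two ends lie, and how high is the pass between them? Energies are given in electronic energy at M06-2X/def2-TZVP//B3LYP-D3(BJ)/def2-SVP in the gas phase, unless something else is named, and a barrier is counted from the reactant at its lowest located minimum. The step carries a reaction energy of -19.0 kcal/mol in electronic energy between the separate, relaxed molecules of the two sides at M06-2X/def2-TZVP//B3LYP-D3(BJ)/def2-SVP in the gas phase. The climb comes out as a 9.0 kcal/mol barrier in electronic energy above the reactant at its lowest located minimum at M06-2X/def2-TZVP//B3LYP-D3(BJ)/def2-SVP in the gas phase. The blind forecast of 11.0 kcal/mol for the barrier in electronic energy above the reactant at its lowest located minimum at M06-2X/def2-TZVP//B3LYP-D3(BJ)/def2-SVP in the gas phase came out 2.0 kcal/mol too high, which counts as a hit.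

How close have boron and oxygen come? The calculation finds a B5-O6 distance of 1.37 Å at the product end of the path and a B5-O6 distance of 1.56 Å at the transition state. The forecast of 1.85 Å for B5-O6 came out 0.29 Å too long.

And the bond between boron and C8? The optimised structures have a B5-C8 distance of 1.60 Å at the reactant end of the path and a B5-C8 distance of 1.90 Å at the transition state. The forecast of 1.85 Å for B5-C8 came out 0.05 Å too short, which counts as a hit.

Two further measures serve the remaining questions. By bond order is meant the Wiberg bond order in the IAO basis, by charge the IAO charge, at B3LYP-D3(BJ)/def2-SVP. The atoms around the moving group come next, each at both points, with B5 with a charge of 0.37 e at the reactant end of the path and B5 with a charge of 0.33 e at the transition state. Beside these stand O6 with a charge of -0.41 e at the reactant end of the path and O6 with a charge of -0.36 e at the transition state. Then come C8 with a charge of -0.43 e at the reactant end of the path and C8 with a charge of -0.44 e at the transition state.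

How far have the bonds come? The two bonds of boron stand at a B5-O6 bond order of 0.72 and a B5-C8 bond order of 0.54. Around C3, the computed values are a C8-C3 bond order of 1.33 and a C3-O6 bond order of 1.34. B5-O6 has made 58% of its change in bond order, and B5-C8 has made 44% of its change in bond order. The two forming and breaking bonds have made 51% of their change in bond order on average, with a synchronicity of 0.86 at the transition state. The path runs in one stage.

That leaves the position of the transition state. The blind forecast that the transition state would be early does not hold: the transition state is central.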